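I start with the ring in which the bonds change, and I read it off the reaction as drawn: `N#C[C:1]#[N+:5][O-:4].COC[C:7]#[N:6]>>COC[c:7]1[o:4][n:5][c:1](C#N)[n:6]1`. Five atoms stand in it: C1, N5, O4, C7 and N6. As drawn, from left to right, this step is a 1,3-dipolar cycloaddition of a nitrile oxide to a cyano group. Partner A is `N#C[C:1]#[N+:5][O-:4]`, which bears C1, O4 and N5, and partner B is `COC[C:7]#[N:6]`, which bears N6 and C7.

Two bonds form: C1-N6 and O4-C7. C1 carries the cyano group. C7 carries the methoxymethyl group. C1-N5 and N6-C7 are drawn as triple bonds in the partners. O4 bears the formal negative charge and N5 the formal positive one.

That leaves me with open questions. How long are the new bonds at the saddle point? Which of them has come further? Which partner gives electrons? What does the bending cost? How high is the barrier, and where does the step end?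

I take the geometry now. The optimised transition state has lengths of 1.99 Å for C1-N6 and 2.29 Å for O4-C7 at the transition state. For scale, the product has a C1-N6 distance of 1.38 Å at the product end of the path and an O4-C7 distance of 1.35 Å.

Next I turn to the bond orders. The bond orders are of Wiberg's kind, in the IAO basis and the charges are IAO charges, at B3LYP-D3(BJ)/def2-SVP. The new bonds show a C1-N6 bond order of 0.34 at the transition state and an O4-C7 bond order of 0.19. Along the path O4-C7 lags behind C1-N6. The two bonds drawn triple stand at a C1-N5 bond order of 1.98 at the transition state and an N6-C7 bond order of 2.61. On average the two forming bonds stand at 22% of their change in bond order. This is an early transition state. The path runs in one stage.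

Now the electrons. I compare the two orbital pairings: the gap from the HOMO of partner A to the LUMO of partner B at B3LYP-D3(BJ)/def2-SVP, 8.5 eV, is larger than the gap from the HOMO of partner B to the LUMO of partner A at B3LYP-D3(BJ)/def2-SVP, 5.7 eV. At the saddle point, partner B has given up 0.07 e of charge at the transition state, and partner A has taken up 0.07 e of charge at the transition state.

I am ready for energies. What follows is free energy (low modes after Grimme, 1 atm) at ωB97M-V/def2-TZVP on geometries from B3LYP-D3(BJ)/def2-SVP in the gas phase, with each barrier counted from the separated molecules, wherever nothing else is named. I begin with the bending. The electronic distortion energy of partner A at B3LYP-D3(BJ)/def2-SVP in the gas phase, 23.5 kcal/mol, is larger than that of partner B, 1.9 kcal/mol. The 23.5 kcal/mol of electronic energy to distort partner A, the 1.9 kcal/mol of electronic energy to distort partner B and the electronic interaction energy of -13.8 kcal/mol between them add up to the barrier of 11.6 kcal/mol in electronic energy above the separated molecules at B3LYP-D3(BJ)/def2-SVP in the gas phase.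

How high is the climb? The calculation gives a barrier of 24.9 kcal/mol in free energy (low modes after Grimme, 1 atm) above the separated molecules at ωB97M-V/def2-TZVP//B3LYP-D3(BJ)/def2-SVP in the gas phase. And where does the step end? There I find a reaction energy that comes to -42.8 kcal/mol in free energy (low modes after Grimme, 1 atm) between the separate, relaxed molecules of the two sides at ωB97M-V/def2-TZVP//B3LYP-D3(BJ)/def2-SVP in the gas phase.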